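`C[C:6](C)=[S+:1][O-:7].CC(C)C[C:5]#[CH:8]`

Two bonds to make, C6-C5 and O7-C8, in this step: `C[C:6](C)=[S+:1][O-:7].CC(C)C[C:5]#[CH:8]>>CC(C)C[C:5]1=[CH:8][O:7][S:1][C:6]1(C)C`. No drawn bond breaks outright. C6-S1 drops to a single bond, and C5-C8 drops to a double bond. S1-O7 is drawn single on both sides.

Start with the left partner, `C[C:6](C)=[S+:1][O-:7]`. C6 carries two methyl groups and is double-bonded to S1. S1 has the formal positive charge, O7 has the formal negative one, and O7 is attached to S1. So C6, S1 and O7 make a chain, with C6 and O7 at its ends. The other partner is `CC(C)C[C:5]#[CH:8]`, a terminal alkyne: C8 carries the hydrogen, and C5 carries the isobutyl group. The ends of the chain bond to the two alkyne carbons: C6 to C5, O7 to C8.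

The product is `CC(C)C[C:5]1=[CH:8][O:7][S:1][C:6]1(C)C`. It has a five-membered ring. Going round, the ring runs C5, C8, O7, S1, C6 and back to C5, and the double bond in it is C5-C8. C8 is now bonded to O7 and still holds its hydrogen. C6 keeps S1 as a neighbour and keeps both methyl groups, and S1 keeps O7. The formal charges on S1 and O7 are gone in the drawing.

As drawn, from left to right, this step is a 1,3-dipolar cycloaddition of a sulfine (a thiocarbonyl oxide) to an alkyne.

Ground rules for these notes: barriers are counted from the complex of the two partners; unless something else is named they are given in electronic energy, in the gas phase, at B3LYP-D3(BJ)/def2-SVP. Also, by bond order is meant the Wiberg bond order in the IAO basis.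

Take C6-C5 and O7-C8, the two bonds to watch, in the calculation: at 26% of the stretch of the path in which the bonds change the electronic energy at B3LYP-D3(BJ)/def2-SVP in the gas phase is 21.2 kcal/mol above the complex of the two partners, with C6-C5 at 2.42 Å (bond order 0.19), O7-C8 at 2.18 Å (0.21).

Now the top of the path. Where does the transition state lie? The transition state comes at 38% of the stretch of the path in which the bonds change. And how high is it? The calculation finds a 22.9 kcal/mol barrier in electronic energy above the complex of the two partners at B3LYP-D3(BJ)/def2-SVP in the gas phase. Right beside it stands a 30.2 kcal/mol barrier in electronic energy above the complex of the two partners at ωB97M-V/def2-TZVP//B3LYP-D3(BJ)/def2-SVP in the gas phase. How far have C6-C5 and O7-C8 come there? The two forming bonds have made 31% of their change in bond order at the transition state, on average: by that measure (under 40% early, over 60% late) it is early; where it lies on the way, in per cent of the stretch, is another measure. Along the path the bonds change in one stage.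

Back to C6-C5 and O7-C8, on the far side of the saddle point: at 76% of the stretch of the path in which the bonds change the electronic energy at B3LYP-D3(BJ)/def2-SVP in the gas phase is 6.2 kcal/mol below the complex of the two partners, with C6-C5 at 1.89 Å (bond order 0.80), O7-C8 at 1.63 Å (0.87). The point at 76% of that stretch is not the path's end: its energy stands 42.6 kcal/mol above the minimum at the product end of the path. The step has a reaction energy in electronic energy between the minima at the two ends of the path at B3LYP-D3(BJ)/def2-SVP in the gas phase that comes to -48.8 kcal/mol. Oxidised sulfur needs a larger basis than def2-SVP. B3LYP-D3(BJ)/def2-SVP puts this step's reaction energy too low: on the same geometries ωB97M-V/def2-TZVP gives -40.2 kcal/mol.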